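The forecaster saw only the drawn structures, the two bonds that change, the method and the medium; no energy, length or bond order of the calculation was at hand. The structures themselves say a good deal. The reactant `[C-:4]#[N+:7][CH2:9]C1CCCC1` carries an isocyano group on a methylene carbon, C9, which in turn hangs on a five-membered carbocycle. In the labelled form `C1CCC([CH2:9][N+:7]#[C-:4])C1` the methylene carbon is joined to N7, and N7 is triply bonded to the terminal carbon C4. In the product `[N:7]#[C:4][CH2:9]C1CCCC1` the same methylene carbon is joined to C4. The bond C9-N7 breaks, the bond C9-C4 forms, and the triple bond is drawn alike on both sides. No atom enters or leaves.

From this the forecaster pictured a bridged arrangement in which the migrating carbon would be partly bonded to both atoms of the triply bonded unit. It reasoned that the old bond should be given up to a great extent while the new one is still weak, so that the climb should be a demanding one. The forecaster thought that the alkyl group on the migrating carbon would donate a little and would trim the barrier against that of a bare methyl group. Both partial bonds were expected to be stretched beyond ordinary single bonds. The contact to nitrogen was expected to be the shorter of the two, since the forecaster judged nitrogen to be the smaller atom. With both bonds thought to be about equally developed, the bridge should lie in the middle of the path.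

Geometry comes next. In the optimised reactant the bond to be given up appears as C9-N7 at 1.42 Å at the reactant end of the path. At the saddle point the same contact appears as C9-N7 at 1.88 Å at the transition state. On this distance, the forecast of 1.80 Å for C9-N7 was 0.08 Å too short, which counts as a hit. The new contact is found as C9-C4 at 1.84 Å, on its way to C9-C4 at 1.46 Å at the product end of the path. The blind forecast of 1.88 Å for C9-C4 at the transition state was 0.04 Å too long, which counts as a hit. The saddle point has a single imaginary frequency of 453i cm-1.

How much of each bond is present there is a matter of bond orders; the bond orders are of Wiberg's kind, in the IAO basis and the charges are IAO charges, at B3LYP-D3(BJ)/def2-SVP. The computed structure shows a bond order of 0.52 for C9-C4 at the transition state and a bond order of 0.44 for C9-N7. In terms of progress, on average the two forming and breaking bonds stand at 53% of their change in bond order, and along the path the bonds change in one stage. As to where the saddle point lies, the blind forecast that the transition state would be central holds: this is a central transition state.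

The height of the climb remains, and it needs a convention: unless something else is named, an energy here is a free energy (low modes after Grimme, 1 M) at M06-2X/def2-TZVP on geometries from B3LYP-D3(BJ)/def2-SVP in the gas phase, and a barrier is counted from the minimum at the reactant end of the path. Across the whole step the calculation gives a -20.0 kcal/mol reaction energy in free energy (low modes after Grimme, 1 M) between the minima at the two ends of the path at M06-2X/def2-TZVP//B3LYP-D3(BJ)/def2-SVP in the gas phase. The passage over the bridge has a barrier of 37.6 kcal/mol in free energy (low modes after Grimme, 1 M) above the minimum at the reactant end of the path at M06-2X/def2-TZVP//B3LYP-D3(BJ)/def2-SVP in the gas phase. For that quantity, the blind forecast of 38.5 kcal/mol for the barrier in free energy (low modes after Grimme, 1 M) above the minimum at the reactant end of the path at M06-2X/def2-TZVP//B3LYP-D3(BJ)/def2-SVP in the gas phase was 0.9 kcal/mol too high, which counts as a hit.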